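On the reacting atoms of `CCOC(=O)[C@H:3]([CH:9]=[CH2:2])[O:6][C:4]#[N:5]>>CCOC(=O)/[CH:3]=[CH:9]/[CH2:2][N:5]=[C:4]=[O:6]` the drawing places one group beyond hydrogen: an ethyl ester group, joined through its carbonyl carbon to C3. As drawn, from left to right, this step is a [3,3]-sigmatropic rearrangement of an allylic cyanate or thiocyanate to an isocyanate or isothiocyanate.

C3 is the stereocentre of the reactant `[CH2:2]=[CH:9][C@H:3]([O:6][C:4]#[N:5])C(=O)OCC`. It carries that ester group, one hydrogen, the vinyl group made up of C9 and C2, and O6. O6 is the oxygen of the cyanate group, joined to C4, and C4 is triply bonded to N5. C9 bears one hydrogen, and C2, the methylene end of the vinyl group, bears two. Neither the reactant nor the product has a ring as drawn.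

Across the arrow, one bond forms and one breaks. N5-C2 forms, joining the cyanate nitrogen to the methylene end of the vinyl group. O6-C3 breaks, parting the oxygen from the carbon that carries the ester group. Four bonds already present change their order: C4-O6 rises to a double bond, C3-C9 rises to a double bond, C9-C2 drops to a single bond, and N5-C4 drops from a triple to a double bond. At the saddle point the reacting atoms C3, C9, C2, N5, C4 and O6 form a ring of six atoms. In the product `CCOC(=O)/[CH:3]=[CH:9]/[CH2:2][N:5]=[C:4]=[O:6]` the ester group stands on C3, a carbon of a trans double bond, and C2 is a methylene carbon bearing N5 of an isocyanate group, with C4 doubly bonded to both N5 and O6.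

On geometries from B3LYP-D3(BJ)/def2-SVP throughout: electronic energies in the gas phase, with barriers from the reactant at its lowest located minimum. Between B3LYP-D3(BJ)/def2-SVP and B3LYP-D3(BJ)/def2-TZVP this step's barrier moves by -1.9 kcal/mol: from 12.1 kcal/mol to 10.2 kcal/mol. Over 165 steps of the class, computed alike, that change has a median of -2.1 kcal/mol; its middle eight tenths run from -2.6 kcal/mol to -0.8 kcal/mol: this step lies inside that span. The barrier at B3LYP-D3(BJ)/def2-SVP with the class's median added came within 1.3 kcal/mol of the barrier at B3LYP-D3(BJ)/def2-TZVP in eight of ten or more of these steps: allow for as much on a next step of the class. On this step itself 12.1 kcal/mol with the median added gives 10.0 kcal/mol, 0.2 kcal/mol from the 10.2 kcal/mol at B3LYP-D3(BJ)/def2-TZVP: within that allowance; taken as it is, the barrier at B3LYP-D3(BJ)/def2-SVP misses that at B3LYP-D3(BJ)/def2-TZVP by 1.9 kcal/mol; this step is itself among the 165 steps counted.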